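Start, class, with the groups on the reacting atoms, and read them off this reaction as drawn: `C1CO[B:9]([CH2:6][CH:1]=[CH2:4])O1.FC(F)C[CH:7]=[O:5]>>FC(F)C[C@H:7]([CH2:4][CH:1]=[CH2:6])[O:5][B:9]1OCCO1`. As drawn, from left to right, this step is an allylboration of an aldehyde. What does B9 carry in the left-hand molecule? You see two ring oxygens and one carbon chain. Boron, those two oxygens and two methylene carbons make a ring of five atoms. The chain is an allyl group: C6 is the methylene carbon on B9, C1 bears one hydrogen, and C4 is the methylene end of the C4-C1 double bond. Now the right-hand molecule. What sits on C7? It is the aldehyde carbon, double-bonded to O5, and it bears one hydrogen and a methylene carbon. That methylene carbon carries a difluoromethyl group.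

Which bonds change? Two bonds form: C4-C7 joins the end of the allyl group to the aldehyde carbon, and B9-O5 joins boron to the aldehyde oxygen. One bond breaks, C6-B9. Three bonds change order: C4-C1 drops to a single bond, C1-C6 rises to a double bond, and O5-C7 drops to a single bond. And the saddle point? There the reacting atoms B9, O5, C7, C4, C1 and C6 form a ring of six atoms, a chair. What is new in the product? C7 is now a stereocentre, with the configuration as drawn, and it bears O5, one hydrogen, C4 and the methylene carbon of the difluoromethyl side chain. C6 is the methylene end of a terminal double bond, and B9 bears O5 beside its two ring oxygens.

On geometries from B3LYP-D3(BJ)/def2-SVP throughout: electronic energies in the gas phase, with barriers from the complex of the two partners. A complex of the two molecules lies 11.1 kcal/mol below them at B3LYP-D3(BJ)/def2-SVP, and the saddle point 2.1 kcal/mol below them: counted from the separated molecules the barrier would be negative, so the barriers here count from the complex. One caution: in a basis of this size each partner borrows the other's basis functions once the two are close, which lowers the complex and the transition state by a few kcal/mol against the separated molecules (basis-set superposition). The barrier of this step: 9.0 kcal/mol at B3LYP-D3(BJ)/def2-SVP; 11.8 kcal/mol at B3LYP-D3(BJ)/def2-TZVP; the move, +2.8 kcal/mol. Its class, 112 steps computed alike, has a median of +3.2 kcal/mol for that change, with eight of ten from +2.5 kcal/mol to +3.6 kcal/mol: this step lies inside that span. In eight of ten or more of these steps the class's median, added to the barrier at B3LYP-D3(BJ)/def2-SVP, gave the barrier at B3LYP-D3(BJ)/def2-TZVP to within 0.7 kcal/mol: on a next step of the class computed alike allow for that much. On this step itself 9.0 kcal/mol with the median added gives 12.2 kcal/mol, 0.4 kcal/mol from the 11.8 kcal/mol at B3LYP-D3(BJ)/def2-TZVP: within that allowance; with nothing added the two barriers lie 2.8 kcal/mol apart; this step is itself among the 112 steps counted.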